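`c1coc(C[C:2](=[O:7])[CH2:4][SiH3:3])n1`

Si3-O7 has to be made and Si3-C4 has to be broken in `c1coc(C[C:2](=[O:7])[CH2:4][SiH3:3])n1>>c1coc(C[C:2]([O:7][SiH3:3])=[CH2:4])n1`.

The step drawn here, read from left to right, is a 1,3-shift of a silyl group from carbon to oxygen.

What is the molecule on the left? It is a ketone. C2 carries O7 through a double bond, and its two single bonds run to C4 and to an unlabelled methylene carbon. That methylene carbon is attached to a five-membered oxazole ring, at the ring carbon between the ring oxygen and the ring nitrogen.

What is the molecule on the right? It is a silyl enol ether. C2 is doubly bonded to C4 and singly bonded to O7, and the oxazole ring is attached to C2 through the unlabelled methylene carbon.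

What happens to the bonds around C2? Si3 passes from C4 to O7. C2-O7 drops to a single bond, and C4-C2 rises to a double bond.

What sits at the reacting atoms? Si3 carries three hydrogens. C4 carries two hydrogens: on the left it links C2 to Si3, and on the right it is the methylene end of the double bond. O7 is bonded to C2 alone on the left, and on the right it bridges C2 and Si3.

Electronic energies in the gas phase are used throughout; the two levels differ in how the energy is computed, not in the structures: the geometries are those of B3LYP-D3(BJ)/def2-SVP; each reaction energy is taken between the reactant and the product, each at its lowest located minimum. For this step the calculation gives a reaction energy of -7.5 kcal/mol at M06-2X/def2-TZVP and of -4.6 kcal/mol at ωB97M-V/def2-TZVP: a shift of +2.9 kcal/mol. Within the class, over 203 counted steps, the shift has its median at +2.9 kcal/mol; +2.5 kcal/mol to +3.4 kcal/mol holds eight of ten; this step, one of those counted, lies inside that span. For a further step of this class, add 2.9 kcal/mol to its reaction energy at M06-2X/def2-TZVP to estimate the one at ωB97M-V/def2-TZVP, give or take 0.5 kcal/mol (how far that span reaches from its median); such a margin covers the move from one level to the other and says nothing of the error left at the second. Worked on this step, -7.5 kcal/mol plus 2.9 kcal/mol makes -4.6 kcal/mol: the value at ωB97M-V/def2-TZVP, to the tenth.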